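`CC[S:1][O:3][CH2:9][C:2]#[C:8]c1ccc(C(F)(F)F)cc1`

Start with what the left-hand structure shows you. An ethyl group sits on S1, and S1 is bonded to O3. O3 is bonded to the methylene carbon C9, and C9 to the alkyne carbon C2. The other alkyne carbon, C8, carries a phenyl ring with a trifluoromethyl group on it. Here is the step as drawn: `CC[S:1][O:3][CH2:9][C:2]#[C:8]c1ccc(C(F)(F)F)cc1>>CC[S@@:1](=[O:3])[C:8](c1ccc(C(F)(F)F)cc1)=[C:2]=[CH2:9]`.

The step drawn here, read from left to right, is a [2,3]-sigmatropic rearrangement of a propargylic sulfenate to an allenyl sulfoxide.

Which bonds change? C8-S1 forms and C9-O3 breaks. C8-C2 drops from a triple to a double bond, while C2-C9 and O3-S1 each rise to a double bond. At the transition state the reacting atoms S1, O3, C9, C2 and C8 form a ring of five.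

How high should the barrier be? The forecaster reasoned that the oxygen-carbon link was weakly bound and that the sulfur lone pair was a good nucleophile toward the alkyne end. It reasoned that the cyclic array would be easy to reach from the propargyl chain. The forecaster argued that the aryl group on C8 would trim the barrier a little. It expected some penalty from bending the alkyne toward allene geometry.

And the energy of the product? The forecaster reasoned that trading the weak sulfur-oxygen and oxygen-carbon bonds for a strong sulfoxide bond and a carbon-sulfur bond would be a large gain. It expected the allene to cost something against the alkyne. The forecaster concluded that the allenyl sulfoxide should lie clearly below the sulfenate.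

Now to the calculation. The setting, unless another is named: electronic energy, ωB97M-V/def2-TZVP//B3LYP-D3(BJ)/def2-SVP, the gas phase, with a barrier measured from the minimum at the reactant end of the path.

The climb from the sulfenate to the saddle point comes out as a 21.0 kcal/mol barrier above the minimum at the reactant end of the path, in electronic energy at ωB97M-V/def2-TZVP//B3LYP-D3(BJ)/def2-SVP in the gas phase. The blind forecast of 17.0 kcal/mol for the barrier in electronic energy above the minimum at the reactant end of the path at ωB97M-V/def2-TZVP//B3LYP-D3(BJ)/def2-SVP in the gas phase came out 4.0 kcal/mol too low.

What happens when you change the kind of energy? Zero-point energy brings you to a 19.6 kcal/mol barrier above the minimum at the reactant end of the path, in electronic energy with zero-point energy at ωB97M-V/def2-TZVP//B3LYP-D3(BJ)/def2-SVP in the gas phase. The next quantity takes the climb with the zero-point energy, the thermal energy of motion and the pressure-volume term included. For this step you get a 19.1 kcal/mol barrier above the minimum at the reactant end of the path, in enthalpy at ωB97M-V/def2-TZVP//B3LYP-D3(BJ)/def2-SVP in the gas phase. Free energy then gives a 22.1 kcal/mol barrier above the minimum at the reactant end of the path, in free energy (harmonic, 1 atm) at ωB97M-V/def2-TZVP//B3LYP-D3(BJ)/def2-SVP in the gas phase. Treat the low modes differently and you have a 20.8 kcal/mol barrier above the minimum at the reactant end of the path, in free energy (low modes after Grimme, 1 atm) at ωB97M-V/def2-TZVP//B3LYP-D3(BJ)/def2-SVP in the gas phase. And the standard state? Changing it gives a 22.1 kcal/mol barrier above the minimum at the reactant end of the path, in free energy (harmonic, 1 M) at ωB97M-V/def2-TZVP//B3LYP-D3(BJ)/def2-SVP in the gas phase. With the low-mode treatment, it gives a 20.8 kcal/mol barrier above the minimum at the reactant end of the path, in free energy (low modes after Grimme, 1 M) at ωB97M-V/def2-TZVP//B3LYP-D3(BJ)/def2-SVP in the gas phase.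

Next, keep the geometries and change the level. The barrier in electronic energy above the minimum at the reactant end of the path in the gas phase, always with the saddle point and the minima on both sides as optimised at B3LYP-D3(BJ)/def2-SVP, comes to 21.2 kcal/mol at B3LYP-D3(BJ)/def2-SVP, 25.4 kcal/mol at M06-2X/6-311+G(d,p), 26.2 kcal/mol at ωB97X-D/def2-SVP and 21.0 kcal/mol at ωB97M-V/def2-TZVP. Taken against the geometry's own level, from B3LYP-D3(BJ)/def2-SVP to M06-2X/6-311+G(d,p)//B3LYP-D3(BJ)/def2-SVP the barrier, counted from the minimum at the reactant end of the path, rises by 4.2 kcal/mol; both barriers are in electronic energy in the gas phase. Likewise, from B3LYP-D3(BJ)/def2-SVP to ωB97X-D/def2-SVP//B3LYP-D3(BJ)/def2-SVP the barrier, counted from the minimum at the reactant end of the path, rises by 5.0 kcal/mol; both barriers are in electronic energy in the gas phase.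

Where does the step lead? It ends with a reaction energy that comes to -2.4 kcal/mol between the minima at the two ends of the path, in electronic energy at ωB97M-V/def2-TZVP//B3LYP-D3(BJ)/def2-SVP in the gas phase. The blind forecast of -18.0 kcal/mol for the reaction energy in electronic energy between the minima at the two ends of the path at ωB97M-V/def2-TZVP//B3LYP-D3(BJ)/def2-SVP in the gas phase came out 15.6 kcal/mol too low. The geometry's own level gives a reaction energy that comes to 6.3 kcal/mol between the minima at the two ends of the path, in electronic energy at B3LYP-D3(BJ)/def2-SVP in the gas phase.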